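Look at what sits on the reacting atoms of this step, `CN(C)C(=O)[c:2]1[n:1][n:11][cH:10][n:9][n:5]1.[CH:6]#[CH:8]>>CN(C)C(=O)[C@@:2]12[N:1]=[N:11][C@@H:10]([N:9]=[N:5]1)[CH:8]=[CH:6]2`: C2 carries a dimethylamide group, C10 a hydrogen, and C6 and C8 a hydrogen each. The step drawn here, read from left to right, is a Diels-Alder reaction of an azine with an alkyne. What do you have on the left? Two molecules. The first, `CN(C)C(=O)[c:2]1[n:1][n:11][cH:10][n:9][n:5]1`, is a six-membered ring of four nitrogens and two carbons; the nitrogens come in two bonded pairs, N1 with N11 and N5 with N9, and each pair spans the ring from C2 to C10. Its partner, `[CH:6]#[CH:8]`, is acetylene, with a triple bond between C6 and C8. And on the right? One bicyclic molecule, `CN(C)C(=O)[C@:2]12[CH:6]=[CH:8][C@H:10]([N:9]=[N:5]1)[N:11]=[N:1]2`, in which the bridgeheads C2 and C10 are joined by three bridges of two atoms each: N1 and N11, N5 and N9, C6 and C8. Which bonds are new? C2-C6 forms, and C10-C8 forms. Which are gone? As drawn, none breaks. C6-C8 is a double bond on the right. C2-N1, C2-N5, N9-C10 and N11-C10 each drop to a single bond, while N1-N11 and N5-N9 each rise to a double bond. Electronic energies in the gas phase are used throughout; one set of geometries, optimised at B3LYP-D3(BJ)/def2-SVP, serves both levels; a reaction energy is the difference between the separate, relaxed molecules of the two sides. The reaction energy of this step is -39.9 kcal/mol at B3LYP/def2-SVP, -47.1 kcal/mol at B3LYP-D3(BJ)/def2-SVP: the reaction energy shifts by -7.2 kcal/mol. For this class (182 counted steps), the shift has its median at -8.8 kcal/mol; -11.0 kcal/mol to -6.9 kcal/mol holds eight of ten; among those counted, this step lies inside that span. With a further step of this class in hand, the class's rule gives that step's reaction energy at B3LYP-D3(BJ)/def2-SVP as the one at B3LYP/def2-SVP less 8.8 kcal/mol, with a margin of 2.2 kcal/mol, as far as that span reaches from the median; such a margin covers the move from one level to the other and says nothing of the error left at the second. For this step the rule yields -39.9 kcal/mol less 8.8 kcal/mol, that is -48.7 kcal/mol; at B3LYP-D3(BJ)/def2-SVP the calculation gives -47.1 kcal/mol; the two values lie 1.6 kcal/mol apart, inside the margin; if the 8.8 kcal/mol is left out, the gap comes to 7.2 kcal/mol.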